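Three bonds have to be made or broken in `CC[C@H:7](COC)[C:8](=O)[N:1]=[N+:3]=[N-:5]>>CC[C@H:7](COC)[N:1]=[C:8]=O.[N:3]#[N:5]`: C7-N1 forms, while C7-C8 and N1-N3 break. The step drawn here, read from left to right, is a Curtius rearrangement.

The reactant is an acyl azide. Its carbonyl carbon, C8, bears a double bond to oxygen, a single bond to N1 and a single bond to C7. From N1 the azide chain runs through N3, which carries a formal positive charge, to the terminal atom N5, which carries a formal negative charge; N1-N3 and N3-N5 are both drawn as double bonds. C7 is a stereocentre. Besides C8 it bears a hydrogen, an ethyl group and a methoxymethyl group, and all three stay attached to C7 on both sides of the reaction. The ether oxygen of the methoxymethyl group belongs to none of the bonds that change.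

Two molecules stand on the product side. The first is an isocyanate: C7 is now bonded to N1, C8-N1 rises to a double bond, and C8 bears two double bonds, one to N1 and one to oxygen. The second is dinitrogen, formed from N3 and N5, in which N3-N5 rises to a triple bond. Neither product carries a formal charge. The stereo mark at C7 is drawn alike on both sides, with N1 standing in the place that C8 holds in the reactant.

On geometries from B3LYP-D3(BJ)/def2-SVP throughout: electronic energies in the gas phase, with barriers from the reactant at its lowest located minimum. 35.0 kcal/mol at B3LYP/def2-SVP, 34.7 kcal/mol at B3LYP-D3(BJ)/def2-SVP: this step's barrier moves by -0.3 kcal/mol between the two. Its class, 203 steps computed alike, has a median of +0.3 kcal/mol for that change, with eight of ten from -0.2 kcal/mol to +0.6 kcal/mol: this step lies under the lower end of that span. A small median move, +0.3 kcal/mol: on a next step of this class computed alike allow for 0.5 kcal/mol around the barrier at B3LYP/def2-SVP with the median added: so near the sum came to the barrier at B3LYP-D3(BJ)/def2-SVP in eight of ten or more of these steps. For this step the sum did not come within the allowance: 35.3 kcal/mol, 0.6 kcal/mol from its barrier at B3LYP-D3(BJ)/def2-SVP. B3LYP-D3(BJ)/def2-SVP puts this step's barrier too high: on the same geometries ωB97M-V/def2-TZVP gives 27.5 kcal/mol.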